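Take `C1OC[C:8]12[O:2][CH2:9]2>>C1OC[CH:8]1[O+:2]=[CH-:9]`: what has to happen to C8-H9, C9-H9 and C9-C8? A carbon-hydrogen bond forms, a carbon-carbon bond breaks, a carbon-hydrogen bond breaks and a carbon-oxygen single bond becomes a double bond: this pattern the step shares with the other members of its class, steps that start from one molecule, all from two public data sets, all recomputed at one level. For the class it counts which bonds change and which of them share an atom, nothing else in the molecule; no member has more than 10 non-hydrogen atoms.

What are you looking at in the reactant, `C1OC[C:8]12[O:2][CH2:9]2`? You have two rings that share a single atom, C8. One ring has three members: C8, O2 and C9. The other has four members: C8, two methylene carbons and an oxygen between those two carbons. What sits on C8? Its four bonds go to O2, C9 and the two methylene carbons of the second ring, and it carries no hydrogen. What sits on C9? It is a methylene carbon too, with H9 as one of its two hydrogens, and its other two bonds go to C8 and O2. O2 carries no formal charge.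

Where does H9 end up? C9-H9 breaks and C8-H9 forms, which takes H9 from one carbon to its neighbour. What becomes of the three-membered ring? C9-C8 breaks, and that opens it. C9-O2 rises to a double bond. What is new in the product, `C1OC[CH:8]1[O+:2]=[CH-:9]`? C8 now bears the former H9 as its one hydrogen, O2 bears a formal positive charge, and C9, with a single hydrogen, bears a formal negative charge. And at the saddle point between the two structures? Three of the four named atoms form a ring there, and the other labelled atom lies outside it.

Measured from the minimum at the reactant end of the path, the two barriers share one level, B3LYP-D3(BJ)/def2-SVP, which also gave geometries and harmonic frequencies; the gas counts as ideal, 1 atm, 298.15 K; in this class one molecule passes through the saddle point. From electronic to Gibbs free energy a barrier adds three changes: zero-point energy, thermal enthalpy, and entropy times minus the temperature. For this step the calculation gives 81.5 kcal/mol in electronic energy and 78.2 kcal/mol in free energy: its correction is -3.3 kcal/mol. By itself the entropy term is -0.1 kcal/mol: on one molecule's way to the saddle point, translation and nearly all rotation stay as they were. 199 of this class's steps give a median correction of -4.2 kcal/mol; their middle four fifths span -6.1 kcal/mol to -3.2 kcal/mol; the step told here lies inside that range. With 4.2 kcal/mol taken off, the electronic barrier met the barrier in free energy within 1.9 kcal/mol in at least four of five counted steps; the same serves for a further step of the class. Checked on this step itself: 77.3 kcal/mol from the rule, 78.2 kcal/mol from the calculation, a distance of 0.9 kcal/mol, inside the margin.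

How often such an estimate holds was counted on some computed cases of the class; for further cases it may hold less often.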